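`N#Cc1c2c(N)ncnc2n(COCc2ccccc2)[c:3]1[Br:4].[Cu:2]<-1([O:1]C)<-[n]2ccc(cc2-c2[n]1ccc(c2)C(C)(C)C)C(C)(C)C`

The fused pyrrole and pyrimidine rings stay whole on both sides of this step, the nitrile, the amino group and the benzyloxymethyl group keep their places, and Cu2 stays bonded to O1. How high is the climb when this aryl bromide meets the copper complex, a student asks? Here is the step: `N#Cc1c2c(N)ncnc2n(COCc2ccccc2)[c:3]1[Br:4].[Cu:2]<-1([O:1]C)<-[n]2ccc(cc2-c2[n]1ccc(c2)C(C)(C)C)C(C)(C)C>>[Cu:2]<-1([c:3]2n(c3c(c(ncn3)N)c2C#N)COCc2ccccc2)([Br:4])(<-[n]2c(-c3[n]1ccc(C(C)(C)C)c3)cc(cc2)C(C)(C)C)[O:1]C`. The step is an oxidative addition of an aryl halide to a neutral copper complex. In the drawing Cu2-C3 and Cu2-Br4 form, and C3-Br4 breaks. Structures and energies were obtained with OrbMol v2 (a neural network potential). The ligands of Cu2 at the start include di-tert-butylbipyridine and methoxide. At the start the two drawn molecules make up one complex. The aryl halide is not yet bound to Cu2 at the start, and its approach is part of the climb.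

The forecaster was given the drawing, the kind of step, the method and a note on the starting form, and no number. The forecaster reasoned that the methoxide and the ring nitrogens of the bipyridine, helped a little by the tert-butyl groups, made Cu2 rich in electrons and ready to donate into the antibonding orbital of C3-Br4. It judged the aryl partner a good acceptor, with the electron-poor pyrimidine ring, the nitrile beside C3 and the ring nitrogen bonded to C3 all pulling electrons away from that bond. It expected the benzyloxymethyl group and the nitrile to flank the approach and impose a modest steric cost. It reasoned that the crowded product, the absence of any surroundings to help a polar saddle point, and some lasting contact between the partners at the start all pointed to a substantial barrier despite the good electronics. It judged the step uphill, with the strong C3-Br4 bond traded for fairly weak metal bonds, though it expected the electron-poor aryl and the strong methoxide donor to limit the climb. From that uphill course the forecaster concluded that the saddle point came fairly late, with Cu2-C3 almost formed, C3-Br4 well stretched and Br4 held near the metal.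

Now for what the calculation found. All three points were treated with paired spins, as a singlet. OrbMol v2 imitates ωB97M-V/def2-TZVPD; a small network taught at this level on similar steps corrected the electronic energies. The electronic energies hold no zero-point energy. The measure is gas-phase electronic energy, from the starting form. The answer to the student is a barrier of 18.1 kcal/mol. Just one starting conformer and arrangement of the partners was followed. Counted from the start, the final form is 2.1 kcal/mol higher. From the final form, the step presents a return barrier of 16.0 kcal/mol. On the barrier the forecaster named 25.0 kcal/mol, which is 6.9 kcal/mol too high. The guess for end minus start, 9.0 kcal/mol, came out 6.9 kcal/mol too high.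

Next, look at the atoms that move. At the saddle point C3-Br4 comes to 2.11 Å; it is 1.86 Å at the start and 2.93 Å at the end. On C3-Br4 at the transition state the forecaster said 2.25 Å, which is 0.14 Å too long. Cu2-C3 is 1.98 Å at the saddle point and 1.87 Å at the end. For Cu2-C3 at the saddle the guess was 2.00 Å, 0.02 Å too long. Cu2-Br4 moves from 2.45 Å in the transition state to 2.32 Å at the end. The angle C3-Cu2-Br4 passes from 56° at the saddle point to 88° at the end. Cu2-O1 goes from 1.88 Å in the transition structure to 1.82 Å at the end. One nitrogen of the chelating ligand is held only loosely by copper once this step has ended.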